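Which bonds have to be made and which have to be broken in `C/[N+:4]([O-:8])=[CH:9]/C1CC1.COC(=O)[C:6]#[C:3]C(F)(F)F>>COC(=O)[C:6]1=[C:3](C(F)(F)F)[O:8][N:4](C)[C@H:9]1C1CC1`?

As drawn, from left to right, this step is a 1,3-dipolar cycloaddition of a nitrone to an alkyne.

Two bonds have to be made. C9-C6 forms between the carbon of the nitrone and the alkyne carbon that bears the ester group, and O8-C3 forms between the oxygen of the nitrone and the alkyne carbon that bears the trifluoromethyl group. No pair of atoms has to come apart entirely; what the drawing gives up is multiple bonding. C9-N4 drops to a single bond. C6-C3 is a triple bond on the reactant side and a double bond on the product side.

Now look at each molecule in turn. In the nitrone, N4 carries the formal positive charge and O8 the formal negative charge. A methyl group stands on N4, while a cyclopropyl group and one hydrogen stand on C9, and the methyl and cyclopropyl groups are drawn on opposite sides of the C9-N4 double bond. The alkyne is the second molecule, a methyl ester at one end of its triple bond and a trifluoromethyl group at the other.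

The product side holds one molecule, built on a ring of five atoms, running O8, N4, C9, C6, C3 and back to O8. N4 and O8 carry no formal charge there. C9 is a stereocentre in the product, and a single configuration is drawn for it.

Both reaction energies are taken between the separate, relaxed molecules of the two sides, the reactant side's energy being taken off the product side's; the class is one in which two molecules become one; a single level serves throughout, B3LYP-D3(BJ)/def2-SVP in the gas phase, for geometries and harmonic frequencies too; 298.15 K, every species an ideal gas at 1 atm. The correction of this step is +19.8 kcal/mol: its reaction energy is -59.3 kcal/mol in electronic energy and -39.5 kcal/mol in free energy. Two molecules end as one, so free motion has turned into vibration: the entropy term alone comes to +17.3 kcal/mol; zero-point energy and thermal enthalpy make up the other +2.5 kcal/mol of the correction. Across all classes, over 22,021 computed steps in which two molecules become one (none larger than 28 non-hydrogen atoms), the middle one of the corrections is +18.1 kcal/mol; four in five stay between +16.1 kcal/mol and +19.7 kcal/mol; for a step whose class is not counted, that gives: electronic reaction energy plus 18.1 kcal/mol, margin 2.0 kcal/mol. That count is mostly of cycloadditions, though, and a whole class of any kind can lie outside its margin, often at about 15 kcal/mol. Within the class, over 422 counted steps, the correction has its median at +16.9 kcal/mol; +15.4 kcal/mol to +18.3 kcal/mol holds four of five; this step lies over that range. The reaction energy in free energy of a further step of this class is estimated by its electronic reaction energy plus 16.9 kcal/mol, the margin being 1.5 kcal/mol (how far that range reaches from its median); the two margins come from how far the corrections scatter; the error of the level itself is in neither. This step by the coarser rule: -41.2 kcal/mol, against -39.5 kcal/mol from the calculation, a gap of 1.7 kcal/mol, inside that rule's margin of 2.0 kcal/mol. The class's rule on this step: -59.3 kcal/mol plus 16.9 kcal/mol gives -42.4 kcal/mol, 2.9 kcal/mol from the computed -39.5 kcal/mol, outside the class's margin of 1.5 kcal/mol; of the two the rule by the count of molecules lands nearer.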